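`N[C:9](=O)[N+:8]([C:3](=[CH2:4])[CH2-:1])=[CH2:7]`

Notes to self on the carbamoyl shift. Bonds that have to be made and broken: C1-C9 forms, C9-N8 breaks. Those are the two changes the drawn structures demand, and every other atom keeps its neighbours.

Starting structure: `N[C:9](=O)[N+:8]([C:3](=[CH2:4])[CH2-:1])=[CH2:7]`. N8 carries the formal positive charge and has three carbon neighbours: the methylene C7 by a double bond, the carbonyl carbon C9 of the amide group, and C3. C3 in turn holds the methylene C4 by a double bond and the methylene C1, which carries the formal negative charge. Product: `N[C:9](=O)[CH2:1][C:3](=[CH2:4])[N:8]=[CH2:7]`. The formal charges are gone, C9 now sits on C1, and N8 keeps only C3 and C7. The amide group moves from N8 across C3 to C1, and the reacting atoms C1, C3, N8 and C9 make a ring of four in the transition state.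

Questions for the walk along the path. How high is the climb? Where on the path does the transition state lie? Where does each of the two bonds stand at a point in the middle, and where at the end? Does the path have one stage or several?

Conventions, said once. For the energies, unless something else is named, an energy here is an electronic energy at B3LYP-D3(BJ)/def2-SVP in the gas phase, and a barrier is counted from the minimum at the reactant end of the path. For the bonds, by bond order is meant the Wiberg bond order in the IAO basis.

Shape of the path to begin with: the path runs in one stage. There is then one saddle point to locate, and the calculation says that the transition state lies at 37% of the stretch of the path in which the bonds change. Judged by how far the bond changes have come, the transition state is early.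

What to look at in the molecule there is the pair of distances from C9, one to the carbon it is heading for and one to the nitrogen it is leaving. The calculation finds that at 37% of the stretch of the path in which the bonds change the electronic energy at B3LYP-D3(BJ)/def2-SVP in the gas phase is 17.0 kcal/mol above the minimum at the reactant end of the path, with C1-C9 at 2.15 Å (bond order 0.38), C9-N8 at 1.62 Å (0.68).

Now the height of the climb. The calculation gives a 17.0 kcal/mol barrier in electronic energy above the minimum at the reactant end of the path at B3LYP-D3(BJ)/def2-SVP in the gas phase. On the same geometries the second level gives a 13.8 kcal/mol barrier in electronic energy above the minimum at the reactant end of the path at ωB97M-V/def2-TZVP//B3LYP-D3(BJ)/def2-SVP in the gas phase.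

Next thing to check is a point past the saddle, where C9 is still held from both sides of the four-membered ring. Look again at both distances and both bond orders, and read the energy beside them. The calculation finds that at 52% of the stretch of the path in which the bonds change the electronic energy at B3LYP-D3(BJ)/def2-SVP in the gas phase is 13.7 kcal/mol above the minimum at the reactant end of the path, with C1-C9 at 1.97 Å (bond order 0.59), C9-N8 at 1.74 Å (0.49).

How far along does each bond get through its own change? For the new bond, C1-C9 reaches half of its change at 43% of the stretch of the path in which the bonds change. For the old one, C9-N8 reaches half of its change at 55% of that stretch.

Last stop is the end of the stretch. Things to read off: what is left between C9 and N8, what the bond from C1 to C9 has become, and where the energy stands against the reactant minimum. According to the calculation, at 100% of the stretch of the path in which the bonds change the electronic energy at B3LYP-D3(BJ)/def2-SVP in the gas phase is -22.0 kcal/mol above the minimum at the reactant end of the path, with C1-C9 at 1.59 Å (bond order 0.91), C9-N8 at 2.20 Å (0.07).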